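`C[N+:9](C)([O-:7])[CH2:6][C:2]#[C:1]C1CC1>>C[N:9](C)[O:7][C:1](C1CC1)=[C:2]=[CH2:6]`

`C[N+:9](C)([O-:7])[CH2:6][C:2]#[C:1]C1CCCC1>>C[N:9](C)[O:7][C:1](C1CCCC1)=[C:2]=[CH2:6]`

The two reactions drawn here belong to one class: read from left to right, each is a [2,3] shift of propargylamine N-oxides to O-allenyl hydroxylamines.

Both reactions share the same working part. N9 carries a formal positive charge, two methyl groups and the negatively charged O7, and its fourth bond runs to the methylene carbon C6. C6 is joined to the alkyne carbon C2, and a triple bond ties C2 to C1. In the step drawn, C1-O7 forms and C6-N9 breaks. The oxygen stays on the nitrogen, so the pair O7 and N9 ends up attached to C1 and cut off from C6. C2-C6 rises to a double bond, and C1-C2 drops from a triple to a double bond. The formal charges on N9 and O7 are gone in the drawn product.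

One group is changed: a three-membered ring in the cyclopropyl member, a five-membered ring in the cyclopentyl member. That ring is attached directly to C1, the atom that gains the bond to O7. No bond inside either ring forms or breaks as drawn.

Each product is an allene with a terminal methylene at C6. Its other end, C1, carries the ring and the oxygen of a neutral dimethylamino-oxy group.

Two barriers that lie 1.0 kcal/mol or less apart count as too close to call; electronic energy and the gas phase apply to every barrier here; both levels use one set of geometries, optimised at B3LYP-D3(BJ)/def2-SVP; for either member a barrier is the height above the reactant at its lowest located minimum.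

At B3LYP-D3(BJ)/def2-SVP one finds a barrier of 14.1 kcal/mol for the cyclopropyl member and of 13.1 kcal/mol for the cyclopentyl member: 1.0 kcal/mol apart, and so too close to call.

At ωB97M-V/def2-TZVP, the cyclopropyl member has a barrier of 24.4 kcal/mol and the cyclopentyl member one of 22.5 kcal/mol: the cyclopentyl member has the lower barrier, by 1.9 kcal/mol.

Going from B3LYP-D3(BJ)/def2-SVP to ωB97M-V/def2-TZVP, the barrier of the cyclopropyl member moves by +10.3 kcal/mol, that of the cyclopentyl member by +9.4 kcal/mol; the gap, the cyclopentyl member's barrier less the cyclopropyl member's, goes from -1.0 kcal/mol to -1.9 kcal/mol: a move of 0.9 kcal/mol.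

Among 49 counted pairs that 39 reactions of the class form, a barrier's move has a median size of 9.9 kcal/mol, a gap's move one of 0.3 kcal/mol, and eight of ten gaps move by no more than 0.9 kcal/mol; of the 18 pairs whose gap is called at B3LYP-D3(BJ)/def2-SVP, the order at ωB97M-V/def2-TZVP is the same in 15, the reverse in none and too close to call in 3; this pair is one of those counted.

With a further pair of the class in view, the gap at ωB97M-V/def2-TZVP is usually found within 0.9 kcal/mol of the gap at B3LYP-D3(BJ)/def2-SVP; against a gap's 0.3 kcal/mol, a barrier's own median move is 9.9 kcal/mol: twice as much or more; none of these numbers says how accurate either level is.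

With 0.9 kcal/mol, the move of this pair's gap lies within the allowance of 0.9 kcal/mol; at B3LYP-D3(BJ)/def2-SVP the two are too close to call; at ωB97M-V/def2-TZVP the cyclopentyl member has the lower barrier.

How often such an estimate holds was counted on some computed cases of the class; for further cases it may hold less often.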